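Right, everyone, eyes on the two bonds at stake. In `C[C:8]#[N+:6][N-:7][C:3]1=[C:9]([CH3:2])CCCC1>>C/[CH:8]=[N:6]/[N:7]=[C:3]1/CCCC[C:9]1=[CH2:2]`, H2-C8 forms and H2-C2 breaks. As drawn, from left to right, this step is a [1,6] shift of hydrogen from a methyl group, cis to the dipole on the far carbon of the vinyl group, to the nitrile carbon of an N-vinyl nitrile imine, giving an azine. This shift is one of two rival steps of this nitrile imine, and this calculation does not show it to beat the other, ring closure to a 4H-pyrazole.

Now read the left-hand structure with me. You have a ring of six carbon atoms with one double bond in it. That double bond is C9-C3. C9 carries a methyl group, and the carbon of that methyl group is C2, the atom that holds H2. C3 carries the nitrogen chain: N7 with its formal minus charge, then N6 with its formal plus charge, then C8, tied to N6 by a triple bond. C8 carries a second methyl group. Count along the chain from C2 to C8: C2, C9, C3, N7, N6, C8, six atoms, both ends included. So H2 moves between the two ends of that chain.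

Now go to the right-hand structure. The former H2 stands on C8, and C2 is a methylene end on C9. C2-C9 rises to a double bond, C9-C3 drops to a single bond, and C3-N7 rises to a double bond. N6-C8, triple on the left, is drawn double on the right. The formal charges are gone.

Before we walk along the path, you need two conventions. As for energies, unless the sentence names something else, read every energy as electronic energy at B3LYP-D3(BJ)/def2-SVP in the gas phase and every barrier as measured from the minimum at the reactant end of the path. As for bonds, by bond order is meant the Wiberg bond order in the IAO basis, by charge the IAO charge. The path runs in one stage.

Take H2 and its two partners, C2 and C8, and watch them on the computed path: once 25% of the stretch of the path in which the bonds change lies behind, the electronic energy at B3LYP-D3(BJ)/def2-SVP in the gas phase has come to 14.3 kcal/mol above the minimum at the reactant end of the path; H2-C8 measures 1.72 Å (bond order 0.12), H2-C2 measures 1.13 Å (0.82). Where does the transition state lie? The transition state is reached at 49% of the stretch of the path in which the bonds change. How high is that point? The calculation gives a 21.2 kcal/mol barrier at B3LYP-D3(BJ)/def2-SVP in the gas phase, in electronic energy, above the minimum at the reactant end of the path. Beside it stands a 24.1 kcal/mol barrier at ωB97M-V/def2-TZVP//B3LYP-D3(BJ)/def2-SVP in the gas phase, in electronic energy, above the minimum at the reactant end of the path.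

What do H2-C8 and H2-C2 look like at that transition state? Once 49% of the stretch of the path in which the bonds change lies behind, the electronic energy at B3LYP-D3(BJ)/def2-SVP in the gas phase has come to 21.2 kcal/mol above the minimum at the reactant end of the path; H2-C8 measures 1.36 Å (bond order 0.45), H2-C2 measures 1.36 Å (0.48). How far along in bond order does that place the transition state? At the transition state the two forming and breaking bonds stand, on average, at 49% of their change in bond order; under 40% counts as early and over 60% as late, so it is central; the per cent of the stretch measures something else, the place on the way.

Turn back now to H2-C8 and H2-C2: once 97% of the stretch of the path in which the bonds change lies behind, the electronic energy at B3LYP-D3(BJ)/def2-SVP in the gas phase has come to 7.8 kcal/mol above the minimum at the reactant end of the path; H2-C8 measures 1.10 Å (bond order 0.87), H2-C2 measures 2.02 Å (0.04). The path goes on beyond the point at 97% of that stretch: the energy there is still 25.5 kcal/mol above the minimum at the product end of the path. For the whole step, the calculation assigns a reaction energy of -17.7 kcal/mol at B3LYP-D3(BJ)/def2-SVP in the gas phase, in electronic energy, between the minima at the two ends of the path.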